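`COC(=O)CS(=O)(=O)[N:1]=[S@@:3](C)[CH2:8][CH:5]=[CH2:6]`

Notes on this one, for later. S3 carries a methyl group and the allyl chain, attached through C8, and it is doubly bonded to N1. N1 in turn carries a sulfonyl group, and behind that sits a methylene with a methyl ester on it. Along the chain, C8 is joined to C5, and C5 is doubly bonded to the terminal C6.

The step as drawn: `COC(=O)CS(=O)(=O)[N:1]=[S@@:3](C)[CH2:8][CH:5]=[CH2:6]>>COC(=O)CS(=O)(=O)[N:1]([CH2:6][CH:5]=[CH2:8])[S:3]C`. As drawn, from left to right, this step is a [2,3] rearrangement of an allyl sulfilimine to an N-allyl sulfenamide. So C6-N1 forms and C8-S3 breaks. In the drawing C5-C8 rises to a double bond, and C6-C5 and N1-S3 each drop to a single bond. N1 ends up with C6, S3 and the sulfonyl group on it, and S3 keeps its methyl group.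

From these structures one would expect a single concerted stage with one transition state and no intermediate. The forecaster reasoned that the weak carbon-sulfur bond should be easier to break than the new carbon-nitrogen bond is to form. The forecaster concluded that C8-S3 would lead the change and that C6-N1 would still be long at the transition state. Such a transition state should be early. The forecaster argued that the sulfonyl group would temper the nitrogen and raise the barrier somewhat. The forecaster assumed that trading a sulfur-nitrogen double bond for a carbon-nitrogen single bond should keep the barrier down.

Now the calculation. For everything that comes next, unless something else is named, barriers are counted from the minimum at the reactant end of the path and given in electronic energy, in the gas phase, at B3LYP-D3(BJ)/def2-SVP. The charges are IAO charges and the bond orders are of Wiberg's kind, in the IAO basis.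

In the calculation, C6-N1 and C8-S3 are the two to watch: at 1% of the stretch of the path in which the bonds change, the electronic energy at B3LYP-D3(BJ)/def2-SVP in the gas phase is 9.9 kcal/mol above the minimum at the reactant end of the path, with C6-N1 at 2.94 Å (bond order 0.03), C8-S3 at 1.94 Å (0.77). Where does the transition state lie? The transition state comes at 47% of the stretch of the path in which the bonds change. Where do C6-N1 and C8-S3 stand at the saddle point? At 47% of the stretch of the path in which the bonds change, the electronic energy at B3LYP-D3(BJ)/def2-SVP in the gas phase is 17.3 kcal/mol above the minimum at the reactant end of the path, with C6-N1 at 2.39 Å (bond order 0.24), C8-S3 at 2.43 Å (0.40).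

The saddle point carries a barrier of 26.7 kcal/mol above the minimum at the reactant end of the path, in electronic energy at ωB97M-V/def2-TZVP//B3LYP-D3(BJ)/def2-SVP in the gas phase. Beside it stands a barrier of 17.3 kcal/mol above the minimum at the reactant end of the path, in electronic energy at B3LYP-D3(BJ)/def2-SVP in the gas phase. The blind forecast of 22.0 kcal/mol for the barrier in electronic energy above the minimum at the reactant end of the path at B3LYP-D3(BJ)/def2-SVP in the gas phase proved 4.7 kcal/mol too high.

Do the bonds change together or one after the other? The blind forecast that C8-S3 would change before C6-N1 along the path holds: along the path C8-S3 changes before C6-N1. Bond by bond, C8-S3 is half changed at 44% of the stretch of the path in which the bonds change, and C6-N1 is half changed at 67% of that stretch. On the position of the saddle point, the blind forecast that the transition state would be early holds: early or late is judged here by the bond orders: on average the two forming and breaking bonds have come 39% of their way at the transition state (early under 40%, late over 60%), which makes it early; the place on the way, in per cent of the stretch, is a second measure. How many stages does the path have? The blind forecast that the path would run in one stage holds: along the path the bonds change in one stage.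

Next stop, C6-N1 and C8-S3 again: at 76% of the stretch of the path in which the bonds change, the electronic energy at B3LYP-D3(BJ)/def2-SVP in the gas phase is 10.8 kcal/mol above the minimum at the reactant end of the path, with C6-N1 at 1.94 Å (bond order 0.61), C8-S3 at 2.72 Å (0.13). The path goes on beyond the point at 76% of that stretch: the energy there is still 34.5 kcal/mol above the minimum at the product end of the path. The calculation gives a reaction energy that comes to -23.7 kcal/mol between the minima at the two ends of the path, in electronic energy at B3LYP-D3(BJ)/def2-SVP in the gas phase. Oxidised sulfur needs a larger basis than def2-SVP. This step's reaction energy is better taken from ωB97M-V/def2-TZVP, which on the same geometries gives -16.2 kcal/mol.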